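`C[C@]1(c2ccc(F)cc2)C[C@@H:1]2[C:8](=O)[O:9][C@H:3]1[CH:2]=[CH:5]2`

The quaternary ring carbon bearing a methyl group and a fluorophenyl group is bonded directly to C3, which also carries the lactone oxygen O9. A methylene group links that quaternary carbon to C1, which carries the carbonyl carbon C8. C2 and C5, joined by a double bond, connect C3 to C1, and the lactone bridge of C8 and O9 spans C1 and C3. The step as drawn runs `C[C@]1(c2ccc(F)cc2)C[C@@H:1]2[C:8](=O)[O:9][C@H:3]1[CH:2]=[CH:5]2>>O=[C:8]=[O:9].C[C@]1(c2ccc(F)cc2)C[CH:1]=[CH:5][CH:2]=[CH:3]1`. The step drawn here, read from left to right, is a retro-Diels-Alder loss of carbon dioxide from the bicyclic adduct of a 2-pyrone and an alkene.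

Read from the drawing, C1-C8 and C3-O9 break, C8 and O9 leave as carbon dioxide, and C8-O9, C1-C5 and C2-C3 each rise to a double bond, while C5-C2 drops to a single bond. The forecaster reasoned that six electrons would move in one cyclic array through a single transition state. The forecaster judged that the methyl and fluorophenyl groups would have only a slight effect on the barrier. The forecaster thought that the aryl ring would give no real electronic push, since it would not be conjugated with the developing diene. The forecaster expected the barrier to come from the long partial bonds that the cyclic array would have to develop. The forecaster reasoned that the stability of carbon dioxide, the opening of the bicyclic skeleton and the new conjugated diene would outweigh the two single bonds lost. It guessed that the step would run clearly downhill in electronic energy.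

Barriers are counted from the reactant at its lowest located minimum; unless something else is named they are given in electronic energy, in the gas phase, at ωB97M-V/def2-TZVP//B3LYP-D3(BJ)/def2-SVP. The calculation gives a barrier of 39.2 kcal/mol in electronic energy above the reactant at its lowest located minimum at ωB97M-V/def2-TZVP//B3LYP-D3(BJ)/def2-SVP in the gas phase. The blind forecast of 33.0 kcal/mol for the barrier in electronic energy above the reactant at its lowest located minimum at ωB97M-V/def2-TZVP//B3LYP-D3(BJ)/def2-SVP in the gas phase lies 6.2 kcal/mol under the calculated value. The count can also start on the path itself, which gives a barrier of 38.8 kcal/mol in electronic energy above the minimum at the reactant end of the path at ωB97M-V/def2-TZVP//B3LYP-D3(BJ)/def2-SVP in the gas phase.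

The choice of method moves the number again: keeping the structures of the saddle point and of the minima on both sides as B3LYP-D3(BJ)/def2-SVP gave them, the barrier in electronic energy above the reactant at its lowest located minimum in the gas phase is 31.9 kcal/mol at B3LYP-D3(BJ)/def2-SVP, 29.4 kcal/mol at B3LYP-D3(BJ)/def2-TZVP, 39.7 kcal/mol at M06-2X/def2-TZVP, 37.2 kcal/mol at ωB97X-D/def2-TZVP and 39.2 kcal/mol at ωB97M-V/def2-TZVP. Step by step, going from B3LYP-D3(BJ)/def2-SVP to B3LYP-D3(BJ)/def2-TZVP//B3LYP-D3(BJ)/def2-SVP, in electronic energy in the gas phase, lowers the barrier, counted from the reactant at its lowest located minimum, by 2.5 kcal/mol. A second shift is that going from B3LYP-D3(BJ)/def2-SVP to M06-2X/def2-TZVP//B3LYP-D3(BJ)/def2-SVP, in electronic energy in the gas phase, raises the barrier, counted from the reactant at its lowest located minimum, by 7.8 kcal/mol. A third is that going from B3LYP-D3(BJ)/def2-SVP to ωB97X-D/def2-TZVP//B3LYP-D3(BJ)/def2-SVP, in electronic energy in the gas phase, raises the barrier, counted from the reactant at its lowest located minimum, by 5.3 kcal/mol. Solvent comes in last, and going from the gas phase to a conductor-like polarizable continuum model of acetonitrile at B3LYP-D3(BJ)/def2-SVP, in electronic energy, lowers the barrier, counted from the reactant at its lowest located minimum, by 2.0 kcal/mol, while going from the gas phase to the SMD (solvation model based on density) continuum model of acetonitrile at B3LYP-D3(BJ)/def2-SVP, in electronic energy, lowers the barrier, counted from the reactant at its lowest located minimum, by 1.4 kcal/mol. A further medium enters with the same two models, where going from the gas phase to a conductor-like polarizable continuum model of toluene at B3LYP-D3(BJ)/def2-SVP, in electronic energy, moves the barrier, counted from the reactant at its lowest located minimum, by 1.0 kcal/mol, which counts as about the same, while going from the gas phase to the SMD (solvation model based on density) continuum model of toluene at B3LYP-D3(BJ)/def2-SVP, in electronic energy, moves the barrier, counted from the reactant at its lowest located minimum, by 0.8 kcal/mol, which counts as about the same.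

The step has a reaction energy of -6.2 kcal/mol in electronic energy between the minima at the two ends of the path at ωB97M-V/def2-TZVP//B3LYP-D3(BJ)/def2-SVP in the gas phase. The path shows a reaction energy of -9.1 kcal/mol in electronic energy between the minima at the two ends of the path at B3LYP-D3(BJ)/def2-SVP in the gas phase. The calculation adds a reaction energy of -2.8 kcal/mol in electronic energy between the separate, relaxed molecules of the two sides at ωB97M-V/def2-TZVP//B3LYP-D3(BJ)/def2-SVP in the gas phase. The blind forecast of -12.0 kcal/mol for the reaction energy in electronic energy between the separate, relaxed molecules of the two sides at ωB97M-V/def2-TZVP//B3LYP-D3(BJ)/def2-SVP in the gas phase lies 9.2 kcal/mol under the calculated value.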